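The forecaster reasoned from the drawn step `n1(c(C(OCC)=O)c(c2c1cc(Cl)cc2)[CH:10]=[O:8])C.[OH:5][C:1]([C@H]1[N:9](CCC1)[C:3]1CCCC[CH:6]=1)=O>>C1CC[C@H:6](/[C:3](C1)=[N+:9]1/[C@H]([C:1]([O-:5])=O)CCC1)[C@@H:10]([OH:8])c1c(C(=O)OCC)n(C)c2cc(ccc21)Cl` that the enamine carbon C6 would add to the aldehyde carbon C10 while the acid proton H5 would move to O8. The step is an addition of a proline enamine to an aldehyde. The substrate carries its aldehyde group on the indole ring, and the cyclohexanone proline enamine carries H5 on O5 of its acid group. As drawn, C10-C6 and O8-H5 form and H5-O5 breaks; the product has a formal positive charge on N9 and a formal negative charge on O5.

The forecaster argued that separating charge should be costly and that no bare alkoxide could form. Proton transfer should therefore keep pace with the forming carbon-carbon bond, and the forecaster expected H5-O5 to be stretched beyond its normal length at the saddle point. The forecaster judged that the charged product should lie fairly high and be only weakly stabilized, which should point to a rather late transition state. Even so, the strong donor character of the enamine should keep the forming bond C10-C6 long by ordinary standards. The forecaster thought that conjugation with the indole nitrogen should weaken the aldehyde as an electrophile and that the neighbouring ester group should partly offset this. The reactants should also give up part of the binding between acid and carbonyl oxygen at the ordered transition state, while help from the acid should keep the barrier in check.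

Structures and energies were produced by OrbMol v2, which is a neural network potential. Barriers start from the complex of the two partners, as gas-phase electronic energy, except where stated. How high is the climb? The calculation shows a 14.6 kcal/mol barrier. The blind guess of 13.0 kcal/mol for the barrier proved 1.6 kcal/mol too low. For the two minima, the computed step has a reaction energy that comes to 3.0 kcal/mol from one end of the path to the other. The path was followed from one initial conformer.

Now the carbon-carbon bond. The saddle point shows C10-C6 at 1.94 Å in the transition structure. The guess of 1.90 Å for C10-C6 proved 0.04 Å too short. The product has C10-C6 at 1.59 Å at the path's product end.

How far have the bonds changed at the transition state? Here Wiberg bond orders are those of GFN2-xTB. The forming bond has a bond order of 0.46 for C10-C6 at the saddle point. On the enamine side, the same structure has a bond order of 1.30 for C3-C6 beside a bond order of 1.39 for N9-C3. The aldehyde and acid groups contribute a bond order of 1.35 for C10-O8 and a bond order of 1.27 for O5-C1.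

The proton remains to be placed. Its two contacts at the saddle point carry a bond order of 0.26 for O8-H5 and a bond order of 0.57 for H5-O5. The new hydroxyl bond appears with O8-H5 measuring 1.36 Å in the transition structure, and the product has an O8-H5 length of 1.00 Å at the product end of the path. For the acid bond, the reactants have H5-O5 measuring 0.99 Å at the reactant end of the path, and the optimised saddle point has H5-O5 of length 1.09 Å at the saddle. The forecast of 1.25 Å for H5-O5 came out 0.16 Å too long. The potential approximates ωB97M-V/def2-TZVPD. A shift fitted to DFT on like steps lowered the energy of the saddle point by three tenths of a kcal/mol.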